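Two bonds have to be made in `FC(F)(F)[C:2]#[N+:9][O-:8].COc1ccc(S(=O)(=O)[C:7]#[N:6])cc1>>COc1ccc(S(=O)(=O)[c:7]2[o:8][n:9][c:2](C(F)(F)F)[n:6]2)cc1`: C2-N6 and O8-C7. Nothing in the drawing has to break. C2 carries the trifluoromethyl group and is bonded to N9, which bears O8. C7 is the cyano carbon on the sulfonyl group, and N6 is its nitrogen. The product holds a ring of five atoms: C7, O8, N9, C2 and N6.

As drawn, from left to right, this step is a 1,3-dipolar cycloaddition of a nitrile oxide to a cyano group.

The calculation optimised the saddle point, where the reacting atoms form a ring of five atoms, and the minima on both sides at B3LYP-D3(BJ)/def2-SVP. Every other level here is a single point on those same structures. How high is the barrier at the level of the optimisation, and what number does each other level put on this one saddle point?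

Unless something else is named, barriers are counted from the complex of the two partners and given in electronic energy, in the gas phase, at B3LYP-D3(BJ)/def2-SVP. For the level of the optimisation, the calculation finds a 16.7 kcal/mol barrier above the complex of the two partners, in electronic energy at B3LYP-D3(BJ)/def2-SVP in the gas phase. The step as a whole comes with a reaction energy of -50.7 kcal/mol between the minima at the two ends of the path, in electronic energy at B3LYP-D3(BJ)/def2-SVP in the gas phase.

What stands at B3LYP/6-31G(d)? This single point has a 15.6 kcal/mol barrier above the complex of the two partners, in electronic energy at B3LYP/6-31G(d)//B3LYP-D3(BJ)/def2-SVP in the gas phase. For the two ends of the step it yields a reaction energy of -54.5 kcal/mol between the minima at the two ends of the path, in electronic energy at B3LYP/6-31G(d)//B3LYP-D3(BJ)/def2-SVP in the gas phase.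

What does another functional give with that basis set, at M06-2X/6-31G(d)? The saddle point now stands at a 19.0 kcal/mol barrier above the complex of the two partners, in electronic energy at M06-2X/6-31G(d)//B3LYP-D3(BJ)/def2-SVP in the gas phase. The ends of the path come out with a reaction energy of -61.0 kcal/mol between the minima at the two ends of the path, in electronic energy at M06-2X/6-31G(d)//B3LYP-D3(BJ)/def2-SVP in the gas phase. From B3LYP-D3(BJ)/def2-SVP to M06-2X/6-31G(d)//B3LYP-D3(BJ)/def2-SVP the barrier, counted from the complex of the two partners, rises by 2.3 kcal/mol; both barriers are in electronic energy in the gas phase.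

Two levels remain, ωB97X-D/def2-TZVP and ωB97M-V/def2-TZVP, and they share one basis set. What does the first of them give? Its single point has a 19.3 kcal/mol barrier above the complex of the two partners, in electronic energy at ωB97X-D/def2-TZVP//B3LYP-D3(BJ)/def2-SVP in the gas phase. For the whole step there is a reaction energy of -56.5 kcal/mol between the minima at the two ends of the path, in electronic energy at ωB97X-D/def2-TZVP//B3LYP-D3(BJ)/def2-SVP in the gas phase. From B3LYP-D3(BJ)/def2-SVP to ωB97X-D/def2-TZVP//B3LYP-D3(BJ)/def2-SVP the barrier, counted from the complex of the two partners, rises by 2.6 kcal/mol; both barriers are in electronic energy in the gas phase.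

And the second of them? Here the calculation has a 17.8 kcal/mol barrier above the complex of the two partners, in electronic energy at ωB97M-V/def2-TZVP//B3LYP-D3(BJ)/def2-SVP in the gas phase. The step as a whole carries a reaction energy of -58.3 kcal/mol between the minima at the two ends of the path, in electronic energy at ωB97M-V/def2-TZVP//B3LYP-D3(BJ)/def2-SVP in the gas phase. From B3LYP-D3(BJ)/def2-SVP to ωB97M-V/def2-TZVP//B3LYP-D3(BJ)/def2-SVP the barrier, counted from the complex of the two partners, rises by 1.1 kcal/mol; both barriers are in electronic energy in the gas phase.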